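How far along its path does the saddle point of `[CH3:4][OH:3].FC(F)(F)Oc1cccc([CH:6]=[O:8])c1>>[CH2:4]=[O:3].FC(F)(F)Oc1cccc([CH2:6][OH:8])c1` lie, how does that go with the reaction energy, and where does this step stand among its like?

The bonds to be made are H4-C6 and H3-O8, and the bonds to be broken are H4-C4 and O3-H3. As drawn, from left to right, this step is an uncatalysed transfer of two hydrogens from an alcohol to a carbonyl group.

The alcohol, `[CH3:4][OH:3]`, is methanol: C4 carries O3, H4 and two other hydrogens that bear no label, and O3 carries H3. The carbonyl compound, `[O:8]=[CH:6]c1cccc(OC(F)(F)F)c1`, is a benzaldehyde: C6 is double-bonded to O8 and carries one hydrogen of its own and the benzene ring. A trifluoromethoxy group stands on that ring, meta to the ring carbon that bears C6, with one ring carbon between the two points of attachment. This group is joined to the ring through its oxygen, and its carbon carries three fluorines. None of its atoms belongs to a bond that changes.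

The reacting atoms are thus C4, O3, H3, H4, C6 and O8. Of the two carbons among them, C4 has hydrogens as its only neighbours beside O3, whereas C6 has the ring as a neighbour beside its hydrogen and O8. Of the two oxygens, O3 starts with H3 on it, whereas O8 starts with no hydrogen.

H4 passes from C4 to C6, and H3 passes from O3 to O8, so two hydrogens change partners in the same step. H4-C4 breaks and H4-C6 forms at the carbons; O3-H3 breaks and H3-O8 forms at the oxygens. On the side of the alcohol, C4-O3 rises to a double bond. The product there is formaldehyde, `[CH2:4]=[O:3]`, in which C4 keeps its two unnamed hydrogens. On the side of the carbonyl group, C6-O8 drops to a single bond. The product there is a benzyl alcohol, `[OH:8][CH2:6]c1cccc(OC(F)(F)F)c1`, in which C6 bears the former H4, its own hydrogen, the ring and O8, and O8 bears the former H3. The trifluoromethoxy group stays meta on the ring, as drawn on both sides of the reaction.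

Counted from the complex of the two partners, the energies are electronic, at B3LYP-D3(BJ)/def2-SVP in the gas phase; how far a bond has come is measured by the share made of its change in Wiberg bond order from end to end of the path. The barrier comes to 35.2 kcal/mol, the reaction energy to +9.2 kcal/mol. At the saddle point H4-C6 measures 1.36 Å (bond order 0.46), H3-O8 measures 1.15 Å (bond order 0.49), H4-C4 measures 1.34 Å (bond order 0.47) and O3-H3 measures 1.24 Å (bond order 0.39). The 93 steps of its class, computed alike, have a median of 51% for how far the four forming and breaking bonds have come at the saddle point, and eight of ten lie between 48% and 53%; here it is 53% on the mean: this step lies at the upper edge of that span, within a point of its end. Up to a reaction energy of +5.8 kcal/mol, their median, these steps make up the less uphill half, with saddle points at a median of 50%; the other half at 52%: in this class the bonds have come less far at the saddle points of the less uphill steps; this step is of the more uphill half. Three classes, computed alike and ordered by their median reaction energies, each with that median and, behind it, the median of how far the bonds have come at its saddle points: 127 steps of the kind a 1,2-shift of hydrogen in a singlet carbene: -55.2 kcal/mol, 48%; 38 steps of the kind a concerted [3,3] rearrangement of an O-allylic thiono compound to the S-allylic thiolo compound: -10.3 kcal/mol, 43%; this step's own class, 93 steps: +5.8 kcal/mol, 51%. Eight of ten or more of the steps of this step's class keep within 3 points of its median; allow for as much on a next step of the class; less far the less uphill that next step is.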